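Question: for the rearrangement `C[c:7]1[nH][c:8](=O)[n:6](O)[c:4]1O>>C[C:7]1(/[C:4](O)=[N:6]/O)N[C:8]1=O`, how high is the barrier, and how does the number move when the geometries are kept and the level of theory is changed?

Answer: the bonds change in a ring of four atoms at the saddle point, made up of C7, C4, N6 and C8. In the reactant `C[c:7]1[nH][c:8](=O)[n:6](O)[c:4]1O` these four atoms belong to a five-membered ring, which the nitrogen bearing a hydrogen completes between C7 and C8. C7 carries the methyl group, C4 a hydroxyl group, N6 another hydroxyl group, and C8 is the carbonyl carbon. In the step N6-C8 breaks. C8-C7 forms. The carbonyl carbon thus moves from N6 to C7, and a three-membered ring of C7, C8 and the nitrogen between them closes in the product `C[C:7]1(/[C:4](O)=[N:6]/O)N[C:8]1=O`. C4 and N6 are left outside that ring as a side chain on C7. In the drawn structures N6-C4 rises to a double bond, and C4-C7 drops to a single bond.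

The saddle point and the minima on both sides of it were optimised at B3LYP-D3(BJ)/def2-SVP; every other level enters as a single point on those geometries. The convention for the energies comes next: unless something else is named, an energy here is an electronic energy at B3LYP-D3(BJ)/def2-SVP in the gas phase, and a barrier is counted from the minimum at the reactant end of the path.

How high is the climb at the level of the geometries? The calculation gives a barrier of 68.2 kcal/mol in electronic energy above the minimum at the reactant end of the path at B3LYP-D3(BJ)/def2-SVP in the gas phase. What does the product side cost? There the calculation gives a reaction energy of 35.7 kcal/mol in electronic energy between the minima at the two ends of the path at B3LYP-D3(BJ)/def2-SVP in the gas phase.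

What remains when the dispersion term is left out of the same functional? The calculation then gives a barrier of 68.1 kcal/mol in electronic energy above the minimum at the reactant end of the path at B3LYP/def2-SVP//B3LYP-D3(BJ)/def2-SVP in the gas phase. For the reaction it gives a reaction energy of 35.6 kcal/mol in electronic energy between the minima at the two ends of the path at B3LYP/def2-SVP//B3LYP-D3(BJ)/def2-SVP in the gas phase. As for the term itself, at B3LYP-D3(BJ)/def2-SVP, in electronic energy, the D3(BJ) dispersion term moves the barrier, counted from the minimum at the reactant end of the path, by 0.1 kcal/mol, which counts as about the same.

What does the other functional, with its other basis set, give? For the climb the calculation gives a barrier of 71.7 kcal/mol in electronic energy above the minimum at the reactant end of the path at M06-2X/def2-TZVP//B3LYP-D3(BJ)/def2-SVP in the gas phase. For the reaction it gives a reaction energy of 32.4 kcal/mol in electronic energy between the minima at the two ends of the path at M06-2X/def2-TZVP//B3LYP-D3(BJ)/def2-SVP in the gas phase. Against the level of the geometries, going from B3LYP-D3(BJ)/def2-SVP to M06-2X/def2-TZVP//B3LYP-D3(BJ)/def2-SVP, in electronic energy in the gas phase, raises the barrier, counted from the minimum at the reactant end of the path, by 3.5 kcal/mol.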